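Question: for the step `Fc1ccc([C:5]#[N+:6][S-:8])cc1.CC(C)(C)[C:4]#[CH:3]>>CC(C)(C)[c:4]1[c:5](-c2ccc(F)cc2)[n:6][s:8][cH:3]1`, which bonds change, and what barrier does the calculation give for it?

In `Fc1ccc([C:5]#[N+:6][S-:8])cc1`, C5 carries a phenyl ring with fluorine para to it. C5 is triply bonded to N6, which bears a formal positive charge and is joined to S8, which bears a formal negative charge. In `[CH:3]#[C:4]C(C)(C)C`, C4 carries a tert-butyl group, whose quaternary carbon holds three methyl groups, and C3 carries one hydrogen, which makes this a terminal alkyne. As drawn, from left to right, this step is a 1,3-dipolar cycloaddition of a nitrile sulfide to an alkyne.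

The three-atom unit runs C5, N6, S8, and its two ends, C5 and S8, are the atoms that react with the alkyne. The two alkyne carbons, C3 and C4, are the other reacting pair. Two bonds form: C5-C4 joins the aryl-bearing carbon of the nitrile sulfide to the tert-butyl-bearing carbon of the alkyne, and S8-C3 joins the sulfur to the carbon that bears hydrogen. Of the two ways to pair these ends, the drawn one places C5 on C4 and S8 on C3. No bond breaks. C5-N6 and C4-C3 are each drawn as a triple bond on the left, and neither is drawn triple on the right.

The product is a neutral five-membered ring of S8, C3, C4, C5 and N6. The fluorophenyl ring stands on C5, the tert-butyl group on C4 and hydrogen on C3, and S8 is now bonded to both N6 and C3. The formal charges on N6 and S8 are gone.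

Counted from the separated molecules: electronic energies, gas phase, geometries from B3LYP-D3(BJ)/def2-SVP throughout. 22.4 kcal/mol at B3LYP/def2-SVP, 12.3 kcal/mol at B3LYP-D3(BJ)/def2-SVP: this step's barrier moves by -10.1 kcal/mol between the two. Eight of ten of the 298 steps of its class computed alike show a move between -10.0 kcal/mol and -6.1 kcal/mol, with a median of -8.1 kcal/mol: this step lies under the lower end of that span. What to allow for on a next step of this class computed alike: 2.0 kcal/mol around the barrier at B3LYP/def2-SVP with the class's median added, as in eight of ten or more of these steps. This step's own sum, 14.3 kcal/mol, misses its barrier at B3LYP-D3(BJ)/def2-SVP by 2.0 kcal/mol: within the allowance.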